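Which bonds change in `CC(=O)OC[CH2:2][C:3](C)(C)[S@@:6](C)=[O:9]>>CC(=O)OC[CH:2]=[C:3](C)C.C[S:6][OH:9]`, and what barrier does the calculation give for that change among steps of its class?

In the reactant `CC(=O)OC[CH2:2][C:3](C)(C)[S@@:6](C)=[O:9]`, S6 bears a methyl group and the oxygen O9, to which it is drawn with a double bond, and it is a stereocentre as drawn. S6 is attached to C3, a carbon with two methyl groups and no hydrogen. Next to C3 stands C2, a methylene carbon that carries H2 and one further hydrogen and is joined to a second methylene group bearing the oxygen of an acetate ester.

The step drawn here, read from left to right, is a sulfoxide syn elimination.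

Two bonds break, H2-C2 and C3-S6, and one forms, H2-O9. C2-C3 rises to a double bond in the alkene `CC(=O)OC[CH:2]=[C:3](C)C`, where C2 now bears one hydrogen. The second product, `C[S:6][OH:9]`, is methanesulfenic acid: O9 bears the former H2, and S6, with its methyl group, is singly bonded to O9.

The geometries come from B3LYP-D3(BJ)/def2-SVP; the barriers, electronic energies in the gas phase, count from the reactant at its lowest located minimum. From B3LYP-D3(BJ)/def2-SVP to ωB97M-V/def2-TZVP this step's barrier goes from 21.9 kcal/mol to 34.0 kcal/mol: by +12.1 kcal/mol. The median move among 121 steps of its class computed alike is +12.1 kcal/mol; the middle eight tenths reach from +10.0 kcal/mol to +14.5 kcal/mol: this step lies inside that span. For a next step computed alike expect the barrier at ωB97M-V/def2-TZVP within 2.4 kcal/mol of its barrier at B3LYP-D3(BJ)/def2-SVP plus the class's median: of the steps counted, eight of ten or more bear that out. The bare distance between this step's two barriers is 12.1 kcal/mol; after the median is added the sum, 34.0 kcal/mol, stands 0.0 kcal/mol away, within the allowance. The 121 steps counted do not include this step.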